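`O[CH:5]=[O:8].CO[C:7](C)([CH3:9])[CH3:4]`

The ring of six reacting atoms at the saddle point consists of C5, O8, H4, C4, C7 and C9 in the reaction `O[CH:5]=[O:8].CO[C:7](C)([CH3:9])[CH3:4]>>CO[C:7](C)=[CH2:4].O[CH:5]([OH:8])[CH3:9]`. What changes in this step is this: a carbon-carbon bond forms, a hydrogen-oxygen bond forms, a carbon-carbon bond breaks, a carbon-hydrogen bond breaks, a carbon-carbon single bond becomes a double bond and a carbon-oxygen double bond becomes a single bond; the class of this step holds steps that start from two molecules, taken from a public data set and computed anew, that share one pattern of such changes with it. The class takes in which changing bonds share an atom and leaves out all else in a structure; in size the members go up to 10 non-hydrogen atoms. Formic acid, `[O:8]=[CH:5]O`, is one partner: its carbon C5 carries a hydrogen and a hydroxyl group and is doubly bonded to O8. The other partner is tert-butyl methyl ether, `CO[C:7](C)([CH3:9])[CH3:4]`. Its quaternary carbon C7 bears the methoxy group and three methyl groups: C9, C4 and a further one. H4 is one of the three hydrogens on C4. Between the two molecules a methyl group changes its carbon partner: the C9-C7 bond breaks, and the new bond C5-C9 forms at the carbonyl carbon. A hydrogen changes its partner as well: the H4-C4 bond breaks, and the new bond O8-H4 forms. C7-C4 rises to a double bond, and C5-O8 drops to a single bond. One product is the enol ether `[CH2:4]=[C:7](C)OC`, in which C7 bears the methoxy group and a methyl group at the new double bond and C4 bears two hydrogens. The other is the geminal diol `[CH3:9][CH:5](O)[OH:8]`, in which C5 bears a hydrogen, the methyl group C9 and two hydroxyl groups, the new one being O8 with the former H4. In this class two molecules meet at the saddle point; level, geometries and harmonic frequencies: B3LYP-D3(BJ)/def2-SVP; ideal gases, 298.15 K, 1 atm each; barriers count from the separated molecules. Zero-point energy, thermal enthalpy and entropy all change on the way up; the first two changes, and minus the temperature times the third, make the electronic barrier a free energy of activation. In electronic energy the barrier is 84.2 kcal/mol, in free energy 94.7 kcal/mol: this step's correction comes to +10.5 kcal/mol. At the saddle point the two partners travel and tumble as one body; the free motion that is lost shows in the entropy term, +12.3 kcal/mol by itself. +10.3 kcal/mol is the median correction over 48 of the class's steps, and +8.5 kcal/mol to +12.5 kcal/mol holds four in five of them; the step told here lies inside that range. To estimate a further step of this class, add 10.3 kcal/mol to its electronic barrier and expect to be within 2.2 kcal/mol, as for at least four in five counted steps. 84.2 kcal/mol plus 10.3 kcal/mol makes 94.5 kcal/mol; computed: 94.7 kcal/mol; the gap, 0.2 kcal/mol, lies inside the margin. B3LYP-D3(BJ)/def2-SVP puts this step's electronic barrier too low: on the same geometries ωB97M-V/def2-TZVP gives 94.1 kcal/mol.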